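Two bonds have to be made and one broken in `C[O:9][C:5]Cl.C[SiH:3](C)C1CCC1>>C[O:9][C@H:5](Cl)[Si:3](C)(C)C1CCC1`: C5-Si3 forms, C5-H3 forms, and Si3-H3 breaks. As drawn, from left to right, this step is an insertion of a singlet carbene into the Si-H bond of a hydrosilane. On the left, C5 carries two substituents, O9 and a chlorine atom, while Si3 carries two methyl groups, H3 and a cyclobutyl group. On the right, C5 carries four substituents: O9, the chlorine atom, Si3 and the former H3. Two questions are open. How high does the saddle point between these two ends stand? And when a single value is quoted as the barrier of this saddle point, which kind of energy does that value belong to, and how far apart do the possible values lie?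

Unless the sentence names something else, read every energy as electronic energy at ωB97M-V/def2-TZVP on geometries from B3LYP-D3(BJ)/def2-SVP in the gas phase and every barrier as measured from the separated molecules. The starting value for this saddle point is an 8.3 kcal/mol barrier at ωB97M-V/def2-TZVP//B3LYP-D3(BJ)/def2-SVP in the gas phase, in electronic energy, above the separated molecules. The zero-point term is the next correction to consider. With it, the calculation arrives at an 8.8 kcal/mol barrier at ωB97M-V/def2-TZVP//B3LYP-D3(BJ)/def2-SVP in the gas phase, in electronic energy with zero-point energy, above the separated molecules. At B3LYP-D3(BJ)/def2-SVP in the gas phase, electronic energy with zero-point energy in place of electronic energy moves the barrier, counted from the separated molecules, by 0.5 kcal/mol: the two values count as about the same. Enthalpy comes next, and the saddle point then carries an 8.6 kcal/mol barrier at ωB97M-V/def2-TZVP//B3LYP-D3(BJ)/def2-SVP in the gas phase, in enthalpy, above the separated molecules. At B3LYP-D3(BJ)/def2-SVP in the gas phase, enthalpy in place of electronic energy moves the barrier, counted from the separated molecules, by 0.3 kcal/mol: the two values count as about the same.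

The free energy of activation is the free-energy difference between the transition state and the reactants at a chosen temperature and standard state. With every vibration treated as harmonic, the same saddle point has a 20.8 kcal/mol barrier at ωB97M-V/def2-TZVP//B3LYP-D3(BJ)/def2-SVP in the gas phase, in free energy (harmonic, 1 atm), above the separated molecules. At B3LYP-D3(BJ)/def2-SVP in the gas phase, free energy (harmonic, 1 atm) in place of electronic energy raises the barrier, counted from the separated molecules, by 12.5 kcal/mol. The low vibrational modes can also be handled separately, and this variant yields a 21.8 kcal/mol barrier at ωB97M-V/def2-TZVP//B3LYP-D3(BJ)/def2-SVP in the gas phase, in free energy (low modes after Grimme, 1 atm), above the separated molecules. At B3LYP-D3(BJ)/def2-SVP in the gas phase, free energy (low modes after Grimme, 1 atm) in place of electronic energy raises the barrier, counted from the separated molecules, by 13.5 kcal/mol.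

The standard state remains as the final choice. What happens to each free-energy value when the reference is a concentration in place of a pressure? The harmonic treatment then gives an 18.9 kcal/mol barrier at ωB97M-V/def2-TZVP//B3LYP-D3(BJ)/def2-SVP in the gas phase, in free energy (harmonic, 1 M), above the separated molecules. At B3LYP-D3(BJ)/def2-SVP in the gas phase, free energy (harmonic, 1 M) in place of electronic energy raises the barrier, counted from the separated molecules, by 10.6 kcal/mol. The separate handling of the low modes gives a 19.9 kcal/mol barrier at ωB97M-V/def2-TZVP//B3LYP-D3(BJ)/def2-SVP in the gas phase, in free energy (low modes after Grimme, 1 M), above the separated molecules. At B3LYP-D3(BJ)/def2-SVP in the gas phase, free energy (low modes after Grimme, 1 M) in place of electronic energy raises the barrier, counted from the separated molecules, by 11.6 kcal/mol.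

Where does the step lead? It ends at `CO[C@H](Cl)[Si](C)(C)C1CCC1`. The step has a reaction energy of -59.8 kcal/mol at B3LYP-D3(BJ)/def2-SVP in the gas phase, in electronic energy, between the minima at the two ends of the path. The step also has a reaction energy of -59.4 kcal/mol at ωB97M-V/def2-TZVP//B3LYP-D3(BJ)/def2-SVP in the gas phase, in electronic energy, between the minima at the two ends of the path.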